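At the reactant end of the path the two partners are the molecules drawn on the left, and every bond stands as written there. The reaction as drawn is `CC(=O)C(C)(C)[C:4]#[CH:9].C[S:8][OH:5]>>CC(=O)C(C)(C)[C:4](=[CH2:9])[S@@:8](C)=[O:5]`. The step drawn here, read from left to right, is a syn addition of a sulfenic acid to an alkyne over five centres, giving the vinyl sulfoxide.

In the alkyne, `CC(=O)C(C)(C)[C:4]#[CH:9]`, C4 and C9 are joined by a triple bond. C9 is the terminal carbon and carries one hydrogen of its own. C4 is attached to a quaternary carbon that bears two methyl groups and an acetyl group. In the sulfenic acid, `C[S:8][OH:5]`, S8 carries a methyl group and O5, and O5 carries H5.

Setting the two sides of the drawing against each other gives the bookkeeping. C9-H5 forms, C4-S8 forms, and O5-H5 breaks. H5 thus ends on C9, which then carries two hydrogens, and S8 ends on C4. On the right, C4 and C9 are doubly bonded, and S8 carries O5 through a double bond and keeps its methyl group.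

Three matters stay open from the drawing alone: the height of the barrier, the place of the transition state, and the order of the bond changes. For the energies that come, unless something else is named, barriers are counted from the complex of the two partners and given in electronic energy, in the gas phase, at B3LYP-D3(BJ)/def2-SVP. For the bonds, bond orders are Wiberg bond orders in the IAO basis and charges are IAO charges.

The atoms to look at on the way up are H5, with O5 as its present partner and C9 as its new one, and S8, with C4 as its new partner. 24% of the way along the stretch of the path in which the bonds change, the electronic energy at B3LYP-D3(BJ)/def2-SVP in the gas phase lies 8.7 kcal/mol above the complex of the two partners; C9-H5 measures 1.79 Å (bond order 0.10), C4-S8 measures 2.66 Å (0.13), O5-H5 measures 1.00 Å (0.76).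

How high is the barrier on this path? The calculation gives a 13.8 kcal/mol barrier above the complex of the two partners, in electronic energy at B3LYP-D3(BJ)/def2-SVP in the gas phase. Beside it stands a 17.4 kcal/mol barrier above the complex of the two partners, in electronic energy at ωB97M-V/def2-TZVP//B3LYP-D3(BJ)/def2-SVP in the gas phase.

Where along the stretch does the transition state lie? 55% of the stretch of the path in which the bonds change lies before the transition state. Judged by how far the bond changes have come, the transition state is early.

Do O5-H5 and C9-H5 change together or one after the other? Along the path O5-H5 and C9-H5 change together, and O5-H5 and C9-H5 are about equally far along at the transition state. The path has a single stage.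

Beyond the saddle point the bonds to look at are C9-H5, O5-H5 and C4-S8. 76% of the way along the stretch of the path in which the bonds change, the electronic energy at B3LYP-D3(BJ)/def2-SVP in the gas phase lies 0.8 kcal/mol above the complex of the two partners; C9-H5 measures 1.12 Å (bond order 0.81), C4-S8 measures 2.24 Å (0.63), O5-H5 measures 1.67 Å (0.12). The path goes on beyond the point at 76% of that stretch: the energy there is still 18.1 kcal/mol above the minimum at the product end of the path. The path as a whole has a reaction energy of -17.3 kcal/mol between the minima at the two ends of the path, in electronic energy at B3LYP-D3(BJ)/def2-SVP in the gas phase.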